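How high is the barrier for this step, and what must the answer read from the structure before it can say? A complete answer begins with the drawing of the copper hydride alkene complex and its product. `[CuH:1]<-1(<-[CH2:2]=[CH:3]1CNc1sc(C(c2ccc(cc2)OC)=O)c(n1)N)<-[C]1N(C=CN1c1c(C)cccc1C)c1c(cccc1C)C>>[Cu:1]([CH2:2][CH2:3]CNc1sc(C(=O)c2ccc(cc2)OC)c(N)n1)<-[C]1N(c2c(cccc2C)C)C=CN1c1c(C)cccc1C`

What happens here is the shift of a hydride from copper to the inner carbon of a bound alkene.

On the metal sit H1 and the alkene C2-C3, held side-on. C2 is the terminal methylene carbon, and C3 bears the side chain. That chain ends in an aromatic ring of sulfur, nitrogen and carbon, which carries an amino group and a methoxybenzoyl group.

The neural network potential OrbMol v2 provided both energies and geometries; the potential was trained to reproduce ωB97M-V/def2-TZVPD, and a small network, taught at that level on copper hydride insertions that leave copper on the inner carbon and on like steps at other metals, but on none that leave copper on the end carbon, corrected both geometries and energies.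

In the starting complex Cu1 carries a dixylyl imidazolylidene carbene. As drawn, C3-H1 forms, and Cu1-H1 and Cu1-C3 break.

The drawing still leaves some questions open. Which way does the hydride add across the alkene? The drawing fixed the direction of addition, the calculation did not choose it, and the direction with Cu1 on C3 is not covered here. Does the hydride attack another group of the molecule ahead of the alkene? Whether the hydride would take another group of the molecule first was not examined. Which spin state applies? All three points were computed with paired spins, as a singlet.

The remaining steps of the cycle were not computed.

The answer now turns to the shape at each point. What happens to the hydride as it leaves the metal? Before the step Cu1-H1 is 1.57 Å, at the saddle point 1.63 Å. C3-H1 is 1.58 Å at the saddle. Does the metal let go of the inner carbon by the saddle point? Cu1-C3 is 2.02 Å both before the step and at the saddle point. And what becomes of the alkene? C3-C2 is 1.38 Å before the step and 1.44 Å in the transition structure.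

After the step the drawing has Cu1 bonded to C2 and the former H1 bonded to C3, and the side chain with its ring is unchanged. Bond lengths at the end are left out, as too few were checked.

The energies complete the answer.

Barriers count from the first minimum, as gas-phase electronic energy.

The step requires a climb of 15.0 kcal/mol to the saddle point.

The path was traced from one starting conformer.

How does the energy of the product compare? The second minimum sits 24.3 kcal/mol below the first, which leaves a barrier of 39.3 kcal/mol for the way back. One caveat belongs in the final line. Zero-point energy is missing from the electronic energies, while a hydrogen moves in this step.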